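`Cl[C:2]#[N+:7][N-:1]c1ccccc1.CC(=O)[C:4](C)=[CH2:8]`

Both reactions start from the same molecule, `Cl[C:2]#[N+:7][N-:1]c1ccccc1`, with chlorine on C2 and a phenyl group on N1. Both join it to a carbon-carbon double bond between C4 and C8, where C8 is a methylene end and C4 bears a methyl group. The acetyl member is drawn as `Cl[C:2]#[N+:7][N-:1]c1ccccc1.CC(=O)[C:4](C)=[CH2:8]>>CC(=O)[C@:4]1(C)[C:2](Cl)=[N:7][N:1](c2ccccc2)[CH2:8]1`. Two bonds form, C2-C4 and N1-C8, and a ring of five atoms closes: C2, N7, N1, C8 and C4.

What differs between the two reactions? Only the second group on C4. The acetyl member starts from `[CH2:8]=[C:4](C)C(C)=O`, and the methoxy member starts from `[CH2:8]=[C:4](C)OC`. The varied group therefore sits directly on a reacting atom: C4 is one end of the new bond C2-C4. C8, the reacting atom next to C4, is one end of the other new bond, N1-C8. Two questions are open. What does this one change do to the barrier? And what does it do to each of the new bonds at the transition state?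

Now the barrier. Here the level is ωB97M-V/def2-TZVP//B3LYP-D3(BJ)/def2-SVP in the gas phase, energies are told in electronic energy and a barrier is measured from the separated molecules, save where something else is named. In the calculation, from the acetyl member to the methoxy member the barrier in electronic energy above the separated molecules at ωB97M-V/def2-TZVP//B3LYP-D3(BJ)/def2-SVP in the gas phase goes up by 6.6 kcal/mol, from 1.0 kcal/mol to 7.6 kcal/mol.

What do the two transition states look like? In each member the reacting atoms form a ring of five atoms. The acetyl member has the s-trans shape, with the oxygen of its carbonyl group on the side of its bond to C4 away from the double bond C4-C8.

How far has each new bond come there? By bond order is meant the Wiberg bond order in the IAO basis, at B3LYP-D3(BJ)/def2-SVP. The bond at the varied position comes up for inspection at once, and the calculation finds that the share of its change in bond order that C2-C4 has made at the transition state of the methoxy member, 23%, is larger than that at the transition state of the acetyl member, 17%.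

Then the bond at the neighbouring atom, and the balance between the two new bonds. The two members are about the same in the mean share of their change in bond order that the two forming bonds have made, the share of its change in bond order that N1-C8 has made and the synchronicity, all at the transition state. Within the acetyl member, at the transition state of the acetyl member, N1-C8 and C2-C4 are about equally far along. Placed on the path as a whole, the transition state is early in both members.

Where do the two reactions end, once the ring is closed? In the computed energies, the reaction energy in electronic energy between the separate, relaxed molecules of the two sides at ωB97M-V/def2-TZVP//B3LYP-D3(BJ)/def2-SVP in the gas phase for the methoxy member, -71.1 kcal/mol, is higher than that for the acetyl member, -73.9 kcal/mol.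

What do the two barriers come to with the method that optimised the geometries? The barrier in electronic energy above the separated molecules at B3LYP-D3(BJ)/def2-SVP in the gas phase for the acetyl member, -3.3 kcal/mol, is lower than that for the methoxy member, 2.7 kcal/mol.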